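What can be read off the drawing before any number is asked for? The reactant `FC(F)(F)[c:12]1[cH:8][cH:3][c:13]([O:5][CH2:11][CH:4]=[CH2:7])[cH:2][cH:10]1` is a benzene ring with two substituents. C13 carries the ether oxygen O5, and O5 holds a three-carbon allyl chain, C11, C4 and C7. Across the ring, C12 carries the trifluoromethyl group. C3 is the ring carbon next to C13, and it bears a hydrogen. In the product `FC(F)(F)[C:12]1=[CH:8][C@@H:3]([CH2:7][CH:4]=[CH2:11])[C:13](=[O:5])[CH:2]=[CH:10]1` the chain sits on C3 through C7, and C13 and O5 make a carbonyl group.

Which bonds must change for that? C3-C7 forms and O5-C11 breaks. C13-O5 rises to a double bond, and so does C11-C4, while C4-C7 drops to a single bond. The six atoms C3, C13, O5, C11, C4 and C7 close a ring at the transition state, and its shape is a chair.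

What would one expect from this alone? The forecaster reasoned that the main cost should come from turning C3 into a tetrahedral centre, since that would take away the ring's special stability. It thought that the trifluoromethyl group should change the barrier only slightly. The forecaster judged O5-C11 to be the weaker and more polarised bond, so it expected the breaking to run ahead of the bond making. The forecaster held that the dienone would be much less stable than the ether, so it expected a late transition state. It also expected one continuous event with no intermediate.

Before the path can be followed, two conventions have to be fixed. On the energies, barriers are counted from the minimum at the reactant end of the path; unless something else is named they are given in electronic energy, in the gas phase, at B3LYP-D3(BJ)/def2-SVP. On the bonds, by bond order is meant the Wiberg bond order in the IAO basis, by charge the IAO charge.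

Where do the two reacting bonds stand on the way up, and what has been paid there? The calculation gives a point where at 26% of the stretch of the path in which the bonds change the electronic energy at B3LYP-D3(BJ)/def2-SVP in the gas phase is 26.8 kcal/mol above the minimum at the reactant end of the path, with C3-C7 at 2.46 Å (bond order 0.12), O5-C11 at 1.81 Å (0.64).

How high is the top? The calculation gives a barrier of 34.4 kcal/mol in electronic energy above the minimum at the reactant end of the path at B3LYP-D3(BJ)/def2-SVP in the gas phase. A second functional on the same geometry gives a barrier of 40.1 kcal/mol in electronic energy above the minimum at the reactant end of the path at ωB97M-V/def2-TZVP//B3LYP-D3(BJ)/def2-SVP in the gas phase. On the height, the blind forecast of 32.0 kcal/mol for the barrier in electronic energy above the minimum at the reactant end of the path at B3LYP-D3(BJ)/def2-SVP in the gas phase came out 2.4 kcal/mol too low.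

Where along the bond changes does that top sit? According to the calculation, the transition state lies at 54% of the stretch of the path in which the bonds change. On its position, the blind forecast that the transition state would be late does not hold: judged by how far the bond changes have come, the transition state is central.

Which of the two bonds has gone further there? By the computed bond orders, at the transition state, O5-C11 is further along than C3-C7. The midpoints of the two changes can be asked for as well: O5-C11 is half changed at 39% of the stretch of the path in which the bonds change, and C3-C7 is half changed at 62% of that stretch. On the sequence, the blind forecast that O5-C11 would change before C3-C7 along the path holds: along the path C3-C7 lags behind O5-C11.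

Is there any pause on the way? On the shape of the path, the forecast that the path would run in one stage holds: the path has a single stage.

What remains is the product end, where the carbon-carbon contact and the distance from oxygen to its former partner are the things to inspect: at 100% of the stretch of the path in which the bonds change the electronic energy at B3LYP-D3(BJ)/def2-SVP in the gas phase is 19.7 kcal/mol above the minimum at the reactant end of the path, with C3-C7 at 1.63 Å (bond order 0.87), O5-C11 at 2.54 Å (0.04).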